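`FC(F)(F)[C:9]1=[C:1](C(F)(F)F)[C@:8]2(c3ccccc3Cl)O[C@H:5]1[CH:6]=[CH:7]2>>FC(F)(F)[c:9]1[c:1](C(F)(F)F)[c:8](-c2ccccc2Cl)o[cH:5]1.[CH:7]#[CH:6]`

`Fc1cccc([C@:8]23O[C@H:5]([CH:6]=[CH:7]2)[C:9](C(F)(F)F)=[C:1]3C(F)(F)F)c1>>Fc1cccc(-[c:8]2o[cH:5][c:9](C(F)(F)F)[c:1]2C(F)(F)F)c1.[CH:7]#[CH:6]`

One class holds both reactions shown: taken from left to right as drawn, either one is a retro-Diels-Alder loss of an alkyne from a 7-oxanorbornadiene to a furan.

The single change between the two structures is the aryl group on C8: a 2-chlorophenyl group in the 2-chlorophenyl member, a 3-fluorophenyl group in the 3-fluorophenyl member. In the 2-chlorophenyl member the chlorine stands on the ring carbon next to the one bonded to C8; in the 3-fluorophenyl member the fluorine stands one ring carbon further off. The left-hand side of each reaction holds one bicyclic molecule, with C8 and C5 as its bridgeheads. These two atoms are linked by the bridging oxygen, by C7 and C6, and by C1 and C9. C8 carries the aryl group, C5 a hydrogen, and C1 and C9 a trifluoromethyl group each. The right-hand side holds two molecules: a furan, whose five-membered ring consists of the oxygen, C5, C9, C1 and C8, and ethyne, made up of C6 and C7. Two bonds break, C8-C7 and C5-C6. The right-hand side has no bond between atoms that are unbonded on the left-hand side. C8-C1 rises to a double bond, C9-C5 rises to a double bond, C1-C9 drops to a single bond, and C6-C7 rises to a triple bond. On both sides the aryl group is bonded to C8, an atom whose bonds change: a bridgehead on the left-hand side, a furan ring carbon next to the oxygen on the right-hand side. Each halogen lies further off, on the aryl ring.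

Both reaction energies are defined alike: the difference between the separate, relaxed molecules of the two sides, with the left-hand side subtracted; neither the kind of energy nor the medium changes: each number is an electronic reaction energy in the gas phase; structures are not part of the comparison: reactants and products are those optimised at B3LYP-D3(BJ)/def2-SVP for both levels; lower means more negative or less positive, and a lower member is named only where the two differ by more than 1.0 kcal/mol. At B3LYP/def2-SVP the 2-chlorophenyl member shows a reaction energy of 5.2 kcal/mol, the 3-fluorophenyl member one of 4.8 kcal/mol: a difference of 0.4 kcal/mol, too close to call. The reaction energies at B3LYP-D3(BJ)/def2-SVP are 13.3 kcal/mol (the 2-chlorophenyl member) and 12.1 kcal/mol (the 3-fluorophenyl member); the difference comes to 1.2 kcal/mol, and the lower value belongs to the 3-fluorophenyl member. Subtracting the 2-chlorophenyl member's reaction energy from the 3-fluorophenyl member's gives the energy of a formal exchange: the 3-fluorophenyl member's reaction forwards, the 2-chlorophenyl member's backwards. The shifts from B3LYP/def2-SVP to B3LYP-D3(BJ)/def2-SVP are +8.1 kcal/mol (the 2-chlorophenyl member) and +7.3 kcal/mol (the 3-fluorophenyl member): the difference goes from -0.4 kcal/mol to -1.2 kcal/mol, a change of 0.8 kcal/mol. From 157 reactions of this class 202 pairs were formed and counted: by size, reaction energies shift by 7.0 kcal/mol in the median and differences change by 0.3 kcal/mol; eight in ten differences change by no more than 0.9 kcal/mol; for the 103 pairs that can be ranked at B3LYP/def2-SVP, the ranking at B3LYP-D3(BJ)/def2-SVP is the same in 98, reversed in none and too close to call in 5; the pairs counted for the class include this pair. On a further pair from this class, the difference at B3LYP-D3(BJ)/def2-SVP can be put equal to the one at B3LYP/def2-SVP, a rule that is off by 0.9 kcal/mol or less eight times out of ten; the ranking is kept in 98 of 103 ranked pairs; single reaction energies are shifted at least twice as much, 7.0 kcal/mol against 0.3 kcal/mol in the median; agreement between the two settings is counted; the accuracy of either level is a separate matter. For this pair the rule is off by 0.8 kcal/mol, a miss within the 0.9 kcal/mol that covers eight pairs in ten; no ranking can be given at B3LYP/def2-SVP; at B3LYP-D3(BJ)/def2-SVP the 3-fluorophenyl member is the lower.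

How often such an estimate holds was counted on some computed cases of the class; for further cases it may hold less often.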